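`Br[C:6]([CH:3]=[CH2:2])=[CH2:5].O=C1C=CC(=O)[CH:8]=[C:7]1Cl`

Six atoms make the ring where the bonds change: C2, C3, C6 and C5 on the diene, C7 and C8 on the quinone. The bromo member serves as the reference drawing: `Br[C:6]([CH:3]=[CH2:2])=[CH2:5].O=C1C=CC(=O)[CH:8]=[C:7]1Cl>>O=C1C=CC(=O)[C@H:8]2[CH2:5][C:6](Br)=[CH:3][CH2:2][C@@:7]12Cl`. Two bonds form, C2-C7 and C5-C8, and nothing breaks as drawn. C3-C6 rises to a double bond. C2-C3 drops to a single bond, C6-C5 drops to a single bond, and C7-C8 drops to a single bond. The new ring in the product is six-membered and shares C7 and C8 with the quinone ring, and its one double bond lies between C3 and C6.

The quinone partner, `O=C1C=CC(=O)[C:7](Cl)=[CH:8]1`, is the same in all five members. It has a chlorine on C7 and a hydrogen on C8, and each of those two carbons is bonded to a carbonyl carbon. On the diene, C2 and C5 are the two methylene ends, and C3 carries a hydrogen. All five members join in the same sense as drawn: C2 bonds to the chlorine-bearing carbon C7, and C5 bonds to C8, the carbon with the hydrogen.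

What varies is the group on C6. C6 is one of the two inner carbons of the diene, bonded to C3 and C5, and it belongs to the six-atom ring. The varied group therefore sits directly on a reacting atom. C5 is its immediate neighbour in the ring, and C2 lies two bonds from C6, by way of C3. The group stays on C6 in the product, where C6 is an alkene carbon of the new ring.

Sorted by the atom attached to C6, the five members make two sets. Three put a halogen atom straight on C6: bromo `[CH2:2]=[CH:3][C:6](=[CH2:5])Br`, chloro `[CH2:2]=[CH:3][C:6](=[CH2:5])Cl` and fluoro `[CH2:2]=[CH:3][C:6](=[CH2:5])F`. Two put a carbon there: trifluoromethyl `[CH2:2]=[CH:3][C:6](=[CH2:5])C(F)(F)F` and methyl `[CH2:2]=[CH:3][C:6](=[CH2:5])C`. Fluorine appears in both sets. In the fluoro member it is bound to C6 itself, and in the trifluoromethyl member three fluorines are bound to the group carbon, which in turn is bound to C6. The methyl member has the same carbon link, with three hydrogens on that carbon. The chloro member has a chlorine on each partner, and in its product `O=C1C=CC(=O)[C@@:7]2(Cl)[CH2:2][CH:3]=[C:6](Cl)[CH2:5][C@@H:8]12` both stand on the new ring, on C6 and C7, three bonds apart along either path round the ring.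

Open questions for these notes: how high is the barrier in each member, what other quantity changes from member to member beside it, and how far has each new bond come at the transition state?

The convention for the energies: barriers are counted from the separated molecules; unless something else is named they are given in electronic energy, in the gas phase, at ωB97M-V/def2-TZVP//B3LYP-D3(BJ)/def2-SVP. Start with bromo and chloro: the barrier in electronic energy above the separated molecules at ωB97M-V/def2-TZVP//B3LYP-D3(BJ)/def2-SVP in the gas phase for the bromo member, 14.6 kcal/mol, and that for the chloro member, 14.8 kcal/mol, are about the same. Now the two groups linked through carbon: the barrier in electronic energy above the separated molecules at ωB97M-V/def2-TZVP//B3LYP-D3(BJ)/def2-SVP in the gas phase for the trifluoromethyl member, 14.3 kcal/mol, and that for the methyl member, 13.5 kcal/mol, are about the same. That leaves the third halogen: the highest barrier in electronic energy above the separated molecules at ωB97M-V/def2-TZVP//B3LYP-D3(BJ)/def2-SVP in the gas phase in the series is 15.9 kcal/mol, for the fluoro member. The spread comes out as a range of 2.4 kcal/mol between the lowest and the highest value of the barrier in electronic energy above the separated molecules at ωB97M-V/def2-TZVP//B3LYP-D3(BJ)/def2-SVP in the gas phase in the series. Beside it stands a range of 2.8 kcal/mol between the lowest and the highest value of the barrier in electronic energy above the separated molecules at B3LYP-D3(BJ)/def2-SVP in the gas phase in the series.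

Next quantity: the reaction energy. Every member closes the same ring and ends with its group on an alkene carbon of that ring. How do the reaction energies line up?

In rising order of the reaction energy in electronic energy between the separate, relaxed molecules of the two sides at ωB97M-V/def2-TZVP//B3LYP-D3(BJ)/def2-SVP in the gas phase: the trifluoromethyl member, -48.2 kcal/mol; the methyl member, -46.6 kcal/mol, and the bromo member, -46.4 kcal/mol, and the chloro member, -46.2 kcal/mol, about the same; the fluoro member, -45.1 kcal/mol.

Now the charges and bond orders, with one convention to note down: bond orders are Wiberg bond orders in the IAO basis and charges are IAO charges, at B3LYP-D3(BJ)/def2-SVP. C5 is the diene end bonded directly to C6, and it is also the end that bonds to C8. What charge does it carry at the transition state?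

In rising order of the charge on C5 at the transition state: the fluoro member, -0.27 e; the bromo member, -0.24 e, and the chloro member, -0.24 e, and the methyl member, -0.23 e, and the trifluoromethyl member, -0.22 e, about the same.

Then the distance for that same new bond. What separates C5 from C8 in each optimised structure? The halogen pair from the start of the barrier comparison shows a C5-C8 distance of 2.09 Å at the transition state of the bromo member and a C5-C8 distance of 2.08 Å at the transition state of the chloro member. Alongside come a C5-C8 distance of 2.12 Å at the transition state of the trifluoromethyl member and a C5-C8 distance of 2.08 Å at the transition state of the methyl member. The fifth is a C5-C8 distance of 2.06 Å at the transition state of the fluoro member.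

Both new bonds start from nothing in the separated molecules, and one of them joins at the carbon next to the varied group. How far has each come? C5-C8 has covered 45% of the way to its product bond order at the transition state of the bromo member, and C2-C7 has covered 27% of the way to its product bond order. C5-C8 is further along than C2-C7 at the transition state of the bromo member. At the transition state of the chloro member, C5-C8 is further along than C2-C7. C5-C8 is further along than C2-C7 at the transition state of the fluoro member. At the transition state of the methyl member, C2-C7 is less advanced than C5-C8. For the remaining member, the two values: C5-C8 has covered 42% of the way to its product bond order at the transition state of the trifluoromethyl member, and C2-C7 has covered 28% of the way to its product bond order.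

Where does the transition state lie along the path? The transition state is early in all five members.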